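Two bonds have to be made and one broken in `CCCC(C)(C)[C:1]#[CH:5].Cl[B:6](Cl)[Cl:4]>>CCCC(C)(C)/[C:1](=[CH:5]/[Cl:4])[B:6](Cl)Cl`: C1-B6 and C5-Cl4 form, and B6-Cl4 breaks. The step drawn here, read from left to right, is a haloboration of an alkyne, boron and the halogen adding to one side over four centres.

Four atoms carry these changes: C1, C5, B6 and Cl4. The alkyne `[CH:5]#[C:1]C(C)(C)CCC` is terminal: C5 carries a hydrogen, and C1 is joined to a quaternary carbon that holds two methyl groups and a propyl chain. The partner `Cl[B:6](Cl)[Cl:4]` has three chlorine atoms on B6, and Cl4 is the one that moves. B6 and Cl4 start out bonded to each other, C1 and C5 likewise, and the new links cross between the two pairs. In `CCCC(C)(C)/[C:1](=[CH:5]/[Cl:4])[B:6](Cl)Cl`, C1 holds B6 and the quaternary carbon, C5 holds Cl4 and its hydrogen, and two chlorine atoms remain on B6. The C1-C5 link is drawn triple in the alkyne and double in that structure.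

The drawn structures name these changes and leave their timing and their cost open. What stays to be settled is where the transition state lies, how high it stands and in what order these bonds change. The three distances C1-B6, C5-Cl4 and B6-Cl4 carry the account from here. The level is B3LYP-D3(BJ)/def2-SVP in the gas phase and the energies are given in electronic energy, unless something else is named; a barrier is counted from the complex of the two partners. Charges are IAO charges and bond orders are Wiberg bond orders in the IAO basis.

At C1, B6 and Cl4 the calculation finds that 2% into the stretch of the path in which the bonds change, the electronic energy at B3LYP-D3(BJ)/def2-SVP in the gas phase stands at 9.5 kcal/mol above the complex of the two partners; C1-B6 is 2.54 Å long (bond order 0.10), C5-Cl4 is 2.92 Å long (0.00), B6-Cl4 is 1.78 Å long (1.13).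

Where does the transition state lie? The transition state comes at 47% of the stretch of the path in which the bonds change. How far have the bond changes come there? Judged by how far the bond changes have come at the transition state, 42% on average (under 40% early, over 60% late), the transition state is central; the per cent of the stretch says where it lies on the way, which is another measure. How high does this saddle point stand? The calculation gives a barrier in electronic energy above the complex of the two partners at B3LYP-D3(BJ)/def2-SVP in the gas phase that comes to 19.8 kcal/mol. Beside it stands a barrier in electronic energy above the complex of the two partners at ωB97M-V/def2-TZVP//B3LYP-D3(BJ)/def2-SVP in the gas phase that comes to 22.3 kcal/mol.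

Which of the two new bonds has come further at the transition state? At the transition state, C1-B6 is further along than C5-Cl4. Where does B6-Cl4 stand there? At the transition state, B6-Cl4 is less advanced than C1-B6.

Do the three bonds change together or one after the other? Along the path C1-B6 changes before C5-Cl4, and along the path C1-B6 changes before B6-Cl4. Along the path C5-Cl4 and B6-Cl4 change together. The path has a single stage. At which points of the stretch do they pass the midway mark? C1-B6 is half changed at 35% of the stretch of the path in which the bonds change; C5-Cl4 is half changed at 58% of that stretch; B6-Cl4 is half changed at 62% of that stretch.

Look next at C5 and Cl4: 75% into the stretch of the path in which the bonds change, the electronic energy at B3LYP-D3(BJ)/def2-SVP in the gas phase stands at 7.6 kcal/mol above the complex of the two partners; C1-B6 is 1.57 Å long (bond order 0.90), C5-Cl4 is 1.93 Å long (0.86), B6-Cl4 is 2.22 Å long (0.41). The point at 75% of that stretch is not the path's end: its energy stands 18.5 kcal/mol above the minimum at the product end of the path. The calculation arrives at a -10.9 kcal/mol reaction energy in electronic energy between the minima at the two ends of the path at B3LYP-D3(BJ)/def2-SVP in the gas phase.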